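`C=C[C:8]#[N+:3][O-:5].CN(C)C(=O)[C:1]#[N:6]`

Which bonds have to be made and broken at C8, N3, O5, C1 and N6 in the step `C=C[C:8]#[N+:3][O-:5].CN(C)C(=O)[C:1]#[N:6]>>C=C[c:8]1[n:3][o:5][c:1](C(=O)N(C)C)[n:6]1`, and what stands at those atoms? The step drawn here, read from left to right, is a 1,3-dipolar cycloaddition of a nitrile oxide to a nitrile. C8-N6 and O5-C1 are the two bonds to be made, and each joins an end of one molecule to an end of the other. The molecule on the left, `C=C[C:8]#[N+:3][O-:5]`, is a nitrile oxide: a chain of C8, N3 and O5 with the triple bond C8-N3, a formal positive charge on N3 and a formal negative charge on O5. Its partner `CN(C)C(=O)[C:1]#[N:6]` is a nitrile with the triple bond C1-N6. C8 carries a vinyl group. C1 carries the dimethylamide group through that group's carbonyl carbon, while O5 and N6 are the open ends of their chains. Neither triple bond comes fully apart: C8-N3 and N6-C1 stop being triple and stand as bonds of the ring. The product `C=C[c:8]1[n:3][o:5][c:1](C(=O)N(C)C)[n:6]1` is one molecule with a ring of five atoms, in the sequence C8, N3, O5, C1, N6, closed by C8-N6. The formal charges on N3 and O5 are absent from the product as drawn. Both levels are run on one set of geometries, from B3LYP-D3(BJ)/def2-SVP; a reaction energy is the difference between the separate, relaxed molecules of the two sides; the comparison is of electronic energies in the gas phase. From M06-2X/def2-TZVP to ωB97M-V/def2-TZVP this step's reaction energy goes from -54.9 kcal/mol to -58.7 kcal/mol; the shift is -3.8 kcal/mol. In this class, with 66 steps counted, shifts run from -4.5 kcal/mol to -2.7 kcal/mol in eight cases of ten, with a median of -3.9 kcal/mol; among those counted, this step lies inside that span. For a further step of this class, the estimate of the reaction energy at ωB97M-V/def2-TZVP is the value at M06-2X/def2-TZVP less 3.9 kcal/mol, with a margin of 1.2 kcal/mol, that span's farthest reach from its median; that margin is on the change of level alone. Applied to this step, the rule turns -54.9 kcal/mol into -58.8 kcal/mol (less 3.9 kcal/mol); the value computed at ωB97M-V/def2-TZVP is -58.7 kcal/mol, 0.1 kcal/mol away, inside the margin.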